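`c1csc([C:9]#[N+:4][O-:5])c1.COC(=O)[C:8](Br)=[CH2:1]`

Five atoms make the ring I have to watch: C9, N4 and O5 from one partner, C1 and C8 from the other. Three atoms from one side, two from the other, and that is my five. I write the step down.

`c1csc([C:9]#[N+:4][O-:5])c1.COC(=O)[C:8](Br)=[CH2:1]>>COC(=O)[C@@:8]1(Br)[O:5][N:4]=[C:9](c2cccs2)[CH2:1]1`

The step drawn here, read from left to right, is a 1,3-dipolar cycloaddition of a nitrile oxide to an alkene.

I read the left side. In `[O-:5][N+:4]#[C:9]c1cccs1`, C9 carries the sulfur ring and is tied by a triple bond to N4, and N4 carries O5. The formal charges are plus on N4 and minus on O5. In `[CH2:1]=[C:8](Br)C(=O)OC`, C1 is a methylene end, double-bonded to C8, and C8 carries the bromine and the ester group.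

Now the right side. In `COC(=O)[C@:8]1(Br)[CH2:1][C:9](c2cccs2)=[N:4][O:5]1`, O5 sits on C8 and C1 sits on C9. C8 now carries four groups: the bromine, the ester group, O5 and C1. The methylene end C1 keeps its two hydrogens and stands in the ring between C8 and C9. The sulfur ring stays on C9.

Two bonds form: C9-C1 and O5-C8. C1-C8 drops to a single bond. C9-N4 is drawn triple on the left and double on the right. I commit to the two new bonds and follow them by length and bond order.

My terms: unless the sentence names something else, read every energy as electronic energy at B3LYP-D3(BJ)/def2-SVP in the gas phase and every barrier as measured from the complex of the two partners. The bond orders are of Wiberg's kind, in the IAO basis and the charges are IAO charges.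

I begin with the gaps at C9-C1 and O5-C8. 3% of the way along the stretch of the path in which the bonds change, the electronic energy at B3LYP-D3(BJ)/def2-SVP in the gas phase lies 9.8 kcal/mol above the complex of the two partners; C9-C1 measures 2.49 Å (bond order 0.08), O5-C8 measures 2.70 Å (0.04).

Do C9-C1 and O5-C8 change together or one after the other? Along the path O5-C8 lags behind C9-C1. I pin each bond to its place on the stretch. C9-C1 is half changed at 37% of the stretch of the path in which the bonds change, and O5-C8 is half changed at 65% of that stretch. Along the path the bonds change in one stage.

I turn to the energy. How high is the climb? The saddle point carries a 14.9 kcal/mol barrier in electronic energy above the complex of the two partners at B3LYP-D3(BJ)/def2-SVP in the gas phase. Beside it stands a 17.4 kcal/mol barrier in electronic energy above the complex of the two partners at ωB97M-V/def2-TZVP//B3LYP-D3(BJ)/def2-SVP in the gas phase.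

I have the height, and I still need the place. Where does the transition state lie? Early or late is judged here by the bond orders: on average the two forming bonds have come 25% of their way at the transition state (early under 40%, late over 60%), which makes it early; the place on the way, in per cent of the stretch, is a second measure. 29% of the stretch of the path in which the bonds change lies before the transition state. At the transition state, O5-C8 is less advanced than C9-C1.

I go back to C9-C1 and O5-C8 at that spot. 29% of the way along the stretch of the path in which the bonds change, the electronic energy at B3LYP-D3(BJ)/def2-SVP in the gas phase lies 14.9 kcal/mol above the complex of the two partners; C9-C1 measures 2.12 Å (bond order 0.34), O5-C8 measures 2.45 Å (0.17).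

From the point at 29% of that stretch the energy has 50.2 kcal/mol yet to fall to the minimum at the product end of the path. The step comes out at a -35.3 kcal/mol reaction energy in electronic energy between the minima at the two ends of the path at B3LYP-D3(BJ)/def2-SVP in the gas phase. With the geometries unchanged, a better level, ωB97M-V/def2-TZVP, gives this step a reaction energy of -45.2 kcal/mol.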